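Study note on this step, structures before anything else: `CC(=O)N(C)[C@]1(C)C[C@@H:2]2[CH:8]=[N:1][C@H:6]1[N:5]=[N:3]2>>CC(=O)N(C)[C@]1(C)C[CH:2]=[CH:8][N:1]=[CH:6]1.[N:3]#[N:5]`.

The forecaster thought first of the bridge of N3 and N5 spanning the ring from C2 to C6, which would leave as dinitrogen. As drawn, from left to right, this step is a retro-Diels-Alder loss of dinitrogen from the bicyclic adduct of an azine and an alkene.

Reading the drawing: C2-N3 and N5-C6 break, C2-C8 rises to a double bond, C6-N1 rises to a double bond, and N1-C8 drops to a single bond. The carbon next to C6 carries a methyl group and an amide nitrogen that bears a methyl and an acetyl group. A methylene links that same carbon to C2. The ring left behind in the product is six-membered.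

Now the forecaster's line of thought. It reasoned that both bonds must stretch well before the new pi system forms. It also expected the skeleton with its two saturated bridgeheads to resist flattening. The forecaster judged that these two demands should set the barrier height. On the lengths, the forecaster reasoned that N5-C6 should be the easier bond to loosen because incipient radical or cationic character on C6 would be stabilised by the lone pair of neighbouring N1 and by the alpha substitution. The forecaster expected C2 to get less help with only a methylene and C8 as neighbours. It concluded that N5-C6 should end up stretched further than C2-N3 at the saddle point. The forecaster expected a strongly downhill step with both bonds only moderately stretched at the saddle point. It concluded that the geometry should lie between reactant and product with no strong bias, which meant a central transition state.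

Now the energies. What follows is electronic energy at ωB97M-V/def2-TZVP on geometries from B3LYP-D3(BJ)/def2-SVP in the gas phase wherever nothing else is named, with each barrier counted from the reactant at its lowest located minimum. Overall the step has a reaction energy in electronic energy between the separate, relaxed molecules of the two sides at ωB97M-V/def2-TZVP//B3LYP-D3(BJ)/def2-SVP in the gas phase that comes to -33.0 kcal/mol. The climb comes out as a barrier of 12.6 kcal/mol in electronic energy above the reactant at its lowest located minimum at ωB97M-V/def2-TZVP//B3LYP-D3(BJ)/def2-SVP in the gas phase. The blind forecast of 37.0 kcal/mol for the barrier in electronic energy above the reactant at its lowest located minimum at ωB97M-V/def2-TZVP//B3LYP-D3(BJ)/def2-SVP in the gas phase came out 24.4 kcal/mol too high.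

Next, the geometry. The optimised saddle point has a single imaginary frequency of 501i cm-1. The starting structure has C2-N3 at 1.51 Å at the reactant end of the path and N5-C6 at 1.51 Å. At the transition state the calculation has C2-N3 at 1.88 Å at the transition state. The forecast of 2.10 Å for C2-N3 came out 0.22 Å too long. The second breaking bond stands at N5-C6 at 1.81 Å. The forecast of 2.25 Å for N5-C6 came out 0.44 Å too long. C2-N3 at the transition state, 1.88 Å, is longer than N5-C6, 1.81 Å. The forecast that N5-C6 would be stretched further than C2-N3 did not hold.

Then the electronic side of the same point. The charges are IAO charges and the bond orders are of Wiberg's kind, in the IAO basis, at B3LYP-D3(BJ)/def2-SVP. The two breaking bonds appear as C2-N3 with a bond order of 0.53 at the transition state and N5-C6 with a bond order of 0.58. The bonds gaining order appear as C2-C8 with a bond order of 1.27, C6-N1 with a bond order of 1.29 and N3-N5 with a bond order of 2.36. The remaining one is N1-C8 with a bond order of 1.55. The path runs in one stage. How far have the breaking bonds come? C2-N3 has made 43% of its change in bond order at the transition state, and N5-C6 has made 39% of its change in bond order. The two breaking bonds have made 41% of their change in bond order on average. At the transition state, C2-N3 and N5-C6 are about equally far along. The blind forecast that the transition state would be central holds: the transition state is central.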